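Working from `C[C:4]#[N+:2][S-:8].N#CC[N:5]=[CH2:7]>>C[C:4]1=[N:2][S:8][CH2:7][N:5]1CC#N`, the bonds to be made are C4-N5 and S8-C7, while C4-N2, triple on the left, drops to a double bond and N5-C7 drops to a single bond. As drawn, from left to right, this step is a 1,3-dipolar cycloaddition of a nitrile sulfide to an imine. The left side holds two molecules. One is the nitrile sulfide, a short chain of the methyl-bearing carbon C4, then N2 with a formal plus charge, then S8 with a formal minus charge. The other is the imine, with N5 double-bonded to the methylene end C7 and a cyanomethyl group on N5. The two ends of the nitrile sulfide chain, C4 and S8, are the atoms that take the two ends of the imine, N5 and C7. The right side holds one molecule, a five-membered ring built from C4, N2, S8, C7 and N5. As drawn, it carries no formal charges: the plus on N2 and the minus on S8 are both gone. A single level serves throughout, B3LYP-D3(BJ)/def2-SVP in the gas phase, for geometries and harmonic frequencies too; for both reaction energies the reactant side's energy is taken off the product side's: a difference between the separate, relaxed molecules of the two sides; in this class two molecules become one. The correction of this step is +4.3 kcal/mol: its reaction energy is -43.7 kcal/mol in electronic energy and -39.4 kcal/mol with zero-point energy. The correction is a change in zero-point energy, the energy that every vibration keeps even at absolute zero: where two molecules join, part of their translation and rotation turns into new vibrations, which add to the product side's zero-point energy. For the 22,029 computed steps of whatever class in which two molecules become one, the largest with 28 non-hydrogen atoms, the corrections centre on a median of +4.5 kcal/mol, with four in five between +3.4 kcal/mol and +5.6 kcal/mol; where no class is known, add 4.5 kcal/mol to the electronic reaction energy and keep a margin of 1.1 kcal/mol. That margin comes from the classes counted, most of them cycloadditions, and holds less often outside them. Within the class, over 69 counted steps, the correction has its median at +3.9 kcal/mol; +3.4 kcal/mol to +4.7 kcal/mol holds four of five; this step lies inside that range. The reaction energy with zero-point energy of a further step of this class is estimated by its electronic reaction energy plus 3.9 kcal/mol, the margin being 0.8 kcal/mol, that range's farthest reach from its median; a margin here is on the correction alone, not on the reaction energy's own accuracy. On this step the coarser rule gives -39.2 kcal/mol against -39.4 kcal/mol computed: 0.2 kcal/mol apart, inside the coarser rule's margin of 1.1 kcal/mol. The class's rule yields -43.7 kcal/mol plus 3.9 kcal/mol, that is -39.8 kcal/mol, and leaves 0.4 kcal/mol to the computed -39.4 kcal/mol: inside the class's margin of 0.8 kcal/mol; on this step the rule by the count of molecules is the closer of the two.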